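Which bonds have to be made and broken in `C[S@@:3](=O)[O:4][CH2:1][C:8](C(F)F)=[CH2:9]>>C[S:3](=O)([CH2:9][C:8](C(F)F)=[CH2:1])=[O:4]`, and what stands on each side of this step?

As drawn, from left to right, this step is a [2,3] rearrangement of an allyl sulfinate to an allyl sulfone.

A new bond C9-S3 forms, and C1-O4 breaks. On the left stands the sulfinate. Its sulfur, S3, carries a methyl group, a doubly bonded oxygen and O4, and it is drawn as a stereocentre. O4 links S3 to the methylene carbon C1. C1 is joined to C8, which carries the difluoromethyl group and a double bond to the terminal methylene carbon C9.

On the right stands the sulfone. S3 carries the methyl group, two doubly bonded oxygens, one of them O4, and C9, and it is drawn with no stereocentre. O4 is bonded to S3 alone. C9 is a methylene group between S3 and C8. C9-C8 drops to a single bond, and C8-C1 rises to a double bond. C1 is the terminal methylene carbon on this side. O4-S3 rises to a double bond. At the transition state the reacting atoms form a ring of five atoms.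

All energies are electronic energies in the gas phase; reaction energies are differences between the reactant and the product, each at its lowest located minimum; both levels are run on one set of geometries, from B3LYP-D3(BJ)/def2-SVP. From M06-2X/def2-TZVP to ωB97M-V/def2-TZVP this step's reaction energy goes from -11.1 kcal/mol to -13.4 kcal/mol; the shift is -2.3 kcal/mol. In this class, with 98 steps counted, the median shift is -2.1 kcal/mol, with eight of ten between -2.4 kcal/mol and -1.8 kcal/mol; this step, one of those counted, lies inside that span. For a further step of this class, the class's rule gives that step's reaction energy at ωB97M-V/def2-TZVP as the one at M06-2X/def2-TZVP less 2.1 kcal/mol; 0.3 kcal/mol is the margin (how far that span reaches from its median); such a margin covers the move from one level to the other and says nothing of the error left at the second. This step by the rule: -11.1 kcal/mol less 2.1 kcal/mol comes to -13.2 kcal/mol; the value computed at ωB97M-V/def2-TZVP is -13.4 kcal/mol, 0.2 kcal/mol away, inside the margin; taken over unchanged, the value at M06-2X/def2-TZVP would lie 2.3 kcal/mol from the one at ωB97M-V/def2-TZVP.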